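`C[C@@H:5]([OH:8])[C@@H:3](N)[O:9]O`

The bonds to make, C3-O8 and C5-O9, and the bonds to break, C3-O9 and C5-O8, stand in this reaction: `C[C@@H:5]([OH:8])[C@@H:3](N)[O:9]O>>C[C@H:5]([O:9]O)[C@H:3](N)[OH:8]`.

The class of this step gathers steps that start from one molecule, drawn from two public data sets and recomputed alike, in each of which, as here, two carbon-oxygen bonds form and two carbon-oxygen bonds break. In the steps of one class the same bonds change and the same ones share an atom; the members have at most 9 non-hydrogen atoms.

What is the reactant? It is one open-chain molecule of three carbons, with a methyl group on C5 and C5 bonded to C3. C5 carries one hydrogen and the hydroxyl group of O8. C3 carries one hydrogen, an amino group and a hydroperoxy group, bonded through O9, whose outer oxygen ends in a hydrogen.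

Which oxygen goes where? O8 leaves C5 for C3, and O9 leaves C3 for C5, each passing between two neighbouring carbons.

What do the reacting atoms form on the way? At the saddle point C3, O8, C5 and O9 form a ring of four atoms.

What is new in the product? It is an isomer of the reactant. C5 now bears the hydroperoxy group through O9, and C3 bears the hydroxyl group of O8 beside its amino group.

Gas phase, electronic energies, barriers from the minimum at the reactant end of the path; the geometries come from B3LYP-D3(BJ)/def2-SVP.

This step's barrier reads 71.3 kcal/mol at B3LYP/def2-SVP and 70.6 kcal/mol at B3LYP-D3(BJ)/def2-SVP, a move by -0.7 kcal/mol. Of its class 127 steps are computed alike: for them that move has a median of -0.3 kcal/mol, and eight of ten lie between -0.6 kcal/mol and 0.0 kcal/mol: this step lies under the lower end of that span. In the median the class hardly moves, by -0.3 kcal/mol: what matters is the allowance; for a next step computed alike expect the barrier at B3LYP-D3(BJ)/def2-SVP within 0.3 kcal/mol of its barrier at B3LYP/def2-SVP plus the class's median: the sum lay that near in eight of ten or more of the steps counted. Two distances for this step: 0.7 kcal/mol between its barriers at B3LYP/def2-SVP and at B3LYP-D3(BJ)/def2-SVP as they stand, 0.4 kcal/mol once the median is added (71.0 kcal/mol): the latter is outside the allowance. This step is itself among the 127 steps counted.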